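Take the two sides of this step and ask which groups sit on the reacting atoms: `C=CC[N+:4](=[CH2:8])[O-:3].N#C/[CH:5]=[CH:2]/C#N>>C=CC[N:4]1[CH2:8][C@H:5](C#N)[C@@H:2](C#N)[O:3]1`. The step drawn here, read from left to right, is a 1,3-dipolar cycloaddition of a nitrone to an alkene. What do you have on the left? In `C=CC[N+:4](=[CH2:8])[O-:3]`, N4 carries an allyl group and the formal positive charge; it is double-bonded to C8, a methylene end, and single-bonded to O3, which carries the formal negative charge. The partner, `N#C/[CH:5]=[CH:2]/C#N`, is an alkene with its double bond between C5 and C2; each of these two carbons bears one hydrogen and one cyano group, and the two cyano groups stand trans across that bond. And on the right? You have one molecule, `C=CC[N:4]1[CH2:8][C@H:5](C#N)[C@@H:2](C#N)[O:3]1`, a saturated ring of five atoms running N4, C8, C5, C2, O3 and back to N4. Which bonds are new? C8-C5 forms, joining the methylene end to one alkene carbon, and O3-C2 forms, joining the oxygen to the other. What becomes of the two double bonds? C8-N4 drops to a single bond, and C5-C2 drops to a single bond. The formal charges on N4 and O3 are gone, and C5 and C2 are neighbouring stereocentres of the ring, each with a cyano group. Both levels are run on one set of geometries, from B3LYP-D3(BJ)/def2-SVP; each reaction energy is taken between the separate, relaxed molecules of the two sides; the energies are electronic, in the gas phase. At B3LYP/def2-SVP this step's reaction energy is -19.3 kcal/mol; at B3LYP-D3(BJ)/def2-SVP it is -26.5 kcal/mol; that is a shift of -7.2 kcal/mol. Within the class, over 482 counted steps, the same change of level shifts the reaction energy by -7.4 kcal/mol in the median, by -9.0 kcal/mol to -6.1 kcal/mol in eight of ten; among those counted, this step lies inside that span. As to a further step of the class, take 7.4 kcal/mol off its reaction energy at B3LYP/def2-SVP to estimate the one at B3LYP-D3(BJ)/def2-SVP, with a margin of 1.6 kcal/mol (how far the span above reaches from its median); the margin is on the shift between the two levels alone, not on how accurate either level is. This step by the rule: -19.3 kcal/mol less 7.4 kcal/mol comes to -26.7 kcal/mol; at B3LYP-D3(BJ)/def2-SVP the calculation gives -26.5 kcal/mol; 0.2 kcal/mol apart, inside the margin.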